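`N#C[C:1]1=[CH:3][CH:9]=[CH:6]C1.FC(F)(F)[CH:4]=[O:8]>>N#C[C@@:1]12C[C@@H:6]([CH:9]=[CH:3]1)[O:8][C@H:4]2C(F)(F)F`

`C[C:1]1=[CH:3][CH:9]=[CH:6]C1.FC(F)(F)[CH:4]=[O:8]>>C[C@@:1]12C[C@@H:6]([CH:9]=[CH:3]1)[O:8][C@H:4]2C(F)(F)F`

Each of the two reactions drawn here, read from left to right, is a hetero-Diels-Alder reaction of a diene with a heterodienophile.

The two structures differ in one group on C1: the cyano member carries a cyano group there, the methyl member a methyl group. Each diene is a cyclopentadiene: C1 is double-bonded to C3, C3 is singly bonded to C9, C9 is double-bonded to C6, and a methylene carbon between C6 and C1 closes the five-membered ring. The partner in each member is trifluoroacetaldehyde, with a carbon-oxygen double bond between C4 and O8 and a trifluoromethyl group on C4. Two bonds form: C1-C4 joins a diene end to the aldehyde carbon, and C6-O8 joins the other diene end to the aldehyde oxygen. No bond breaks outright. C1-C3, C9-C6 and C4-O8 each drop to a single bond, and C3-C9 rises to a double bond. The varied group sits directly on C1, an atom that gains a bond. The products are bridged bicyclic ethers. The methylene carbon spans C1 and C6 as a one-carbon bridge, and a six-membered ring runs through C1, C3, C9, C6, O8 and C4. C1 ends up with four carbon neighbours, the varied group among them.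

Which barrier is the lower is said only for gaps over 1.0 kcal/mol; both kinds of energy rest on the geometries computed at B3LYP-D3(BJ)/def2-SVP, and the harmonic frequencies are computed there too; a barrier means, for both members, the height above the separated molecules; the level and the medium stay the same throughout: B3LYP-D3(BJ)/def2-SVP, in the gas phase; a zero-point-corrected energy holds the electronic energy and the zero-point energy of the harmonic vibrations.

In electronic energy the calculation gives 11.3 kcal/mol for the cyano member and 6.1 kcal/mol for the methyl member: the two lie 5.2 kcal/mol apart, and the methyl member has the lower barrier.

The barriers in the zero-point-corrected energy are 13.3 kcal/mol for the cyano member and 8.4 kcal/mol for the methyl member: the methyl member has the lower barrier, by 4.9 kcal/mol.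

Going from electronic energy to the zero-point-corrected energy, the barrier of the cyano member moves by +2.0 kcal/mol, that of the methyl member by +2.3 kcal/mol; the gap, the methyl member's barrier less the cyano member's, goes from -5.2 kcal/mol to -4.9 kcal/mol: a move of 0.3 kcal/mol.

With 509 pairs of 516 reactions of this class counted, the same change of the kind of energy moves a barrier by 2.1 kcal/mol in the median and a pair's gap by 0.2 kcal/mol, sizes without sign; eight of ten gaps move by 0.4 kcal/mol or less; of the 357 pairs whose gap is called in electronic energy, the order in the zero-point-corrected energy is the same in 344, the reverse in none and too close to call in 13; this pair is one of those counted.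

With a further pair of the class in view, the gap in the zero-point-corrected energy is usually found within 0.4 kcal/mol of the gap in electronic energy; a barrier by itself moves by 2.1 kcal/mol in the median, at least twice as far as a gap (0.2 kcal/mol); what is counted is what the change of the kind of energy does to a pair's gap, not the error of the harmonic treatment.

This pair's gap moves by 0.3 kcal/mol, within the allowance of 0.4 kcal/mol; the methyl member has the lower barrier in electronic energy and in the zero-point-corrected energy alike: the order holds.

How often such an estimate holds was counted on some computed cases of the class; for further cases it may hold less often.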